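I start with what is drawn. The dipole is `C[C:7]#[N+:8][O-:4]`. C7 carries a methyl group and is joined to N8, and N8 is joined to O4, which bears the formal negative charge. The other molecule is `C[C:9]1=[CH:5]C1`, a ring of three carbons. C9 carries a methyl group. C5 carries only a hydrogen. The product is `C[C:7]1=[N:8][O:4][C@@:9]2(C)C[C@@H:5]12`. I read the changes off the drawing. C7-C5 forms. O4-C9 forms. C5-C9 drops to a single bond, and C7-N8 drops from a triple to a double bond. The oxygen goes to the methyl-bearing carbon, and the three-membered ring stays, now fused to a new ring of five atoms.

How high is the climb? The forecaster reasoned that a double bond locked inside a three-membered ring is already bent away from its preferred shape. It reasoned that such an alkene would need little further bending on the way to the saddle point. The barrier should then lie below that of an ordinary terminal alkene. For the reaction energy the forecaster argued that two new sigma bonds are paid for with pi bonding only. It expected the relief of the small ring to add to that release.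

Now I need a convention: energies are given in electronic energy at ωB97M-V/def2-TZVP//B3LYP-D3(BJ)/def2-SVP in the gas phase, unless something else is named, and a barrier is counted from the separated molecules. At the saddle point the calculation finds a barrier in electronic energy above the separated molecules at ωB97M-V/def2-TZVP//B3LYP-D3(BJ)/def2-SVP in the gas phase that comes to 10.6 kcal/mol. On the height of that climb, the blind forecast of 6.0 kcal/mol for the barrier in electronic energy above the separated molecules at ωB97M-V/def2-TZVP//B3LYP-D3(BJ)/def2-SVP in the gas phase came out 4.6 kcal/mol too low. The other side of the step comes with a reaction energy of -74.0 kcal/mol in electronic energy between the separate, relaxed molecules of the two sides at ωB97M-V/def2-TZVP//B3LYP-D3(BJ)/def2-SVP in the gas phase. The blind forecast of -66.0 kcal/mol for the reaction energy in electronic energy between the separate, relaxed molecules of the two sides at ωB97M-V/def2-TZVP//B3LYP-D3(BJ)/def2-SVP in the gas phase came out 8.0 kcal/mol too high.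

One saddle point, several numbers. I keep the geometries and change the level: on the geometries optimised at B3LYP-D3(BJ)/def2-SVP, the saddle point's and those of the minima on both sides, the barrier in electronic energy above the separated molecules in the gas phase comes to 6.8 kcal/mol at B3LYP-D3(BJ)/def2-SVP, 8.9 kcal/mol at B3LYP-D3(BJ)/def2-TZVP, 13.0 kcal/mol at M06-2X/def2-TZVP, 10.2 kcal/mol at ωB97X-D/def2-SVP and 10.6 kcal/mol at ωB97M-V/def2-TZVP. I take the shifts one at a time. With the wider basis, set against B3LYP-D3(BJ)/def2-SVP, B3LYP-D3(BJ)/def2-TZVP//B3LYP-D3(BJ)/def2-SVP raises the barrier, counted from the separated molecules, by 2.2 kcal/mol, both in electronic energy in the gas phase. Next functional: set against B3LYP-D3(BJ)/def2-SVP, M06-2X/def2-TZVP//B3LYP-D3(BJ)/def2-SVP raises the barrier, counted from the separated molecules, by 6.2 kcal/mol, both in electronic energy in the gas phase. And the remaining one: set against B3LYP-D3(BJ)/def2-SVP, ωB97X-D/def2-SVP//B3LYP-D3(BJ)/def2-SVP raises the barrier, counted from the separated molecules, by 3.4 kcal/mol, both in electronic energy in the gas phase.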